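`O=[C:2]=[CH:9]Br.Fc1ccc([CH:5]=[O:1])cc1>>O=[C:2]1[C@@H:9](Br)[C@@H:5](c2ccc(F)cc2)[O:1]1`

`O=[C:2]=[CH:9]Br.c1csc([CH:5]=[O:1])c1>>O=[C:2]1[C@@H:9](Br)[C@@H:5](c2cccs2)[O:1]1`

The pair shown is made of two reactions of a single class: from left to right as drawn, a [2+2] cycloaddition of a ketene with a carbonyl compound to a beta-lactone each time.

The 4-fluorophenyl member and the 2-thienyl member start from the same ketene on the left-hand side: C2 is its central carbon, double-bonded to C9, and C9 carries the bromine and a hydrogen. Beside the ketene stands an aldehyde in each case, with C5 as the carbonyl carbon and O1 as the carbonyl oxygen. The right-hand side of each reaction is a single molecule, a beta-lactone, whose ring has four atoms: three carbons and one oxygen. Two bonds form, the same two in both members: C9-C5 and C2-O1. C9-C2 drops to a single bond, and C5-O1 drops to a single bond. The one group that is changed stands on C5. In the 4-fluorophenyl member it is a benzene ring with fluorine opposite its link to C5; in the 2-thienyl member it is a thiophene ring, linked to C5 through the carbon next to sulfur. On the left-hand side this group sits on the aldehyde carbon and on the right-hand side on the ring carbon, the same atom C5 each time, and that atom is one whose bonds change.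

For both members the reaction energy is taken between the separate, relaxed molecules of the two sides, right-hand side less left-hand side; a difference of 1.0 kcal/mol or less is too close to call; above that, the lower reaction energy is the more negative or less positive one; at neither level is a structure relaxed again: reactants and products stand as optimised at B3LYP-D3(BJ)/def2-SVP; only the level changes; the reaction energies stay electronic and in the gas phase.

The 4-fluorophenyl member's reaction energy at B3LYP-D3(BJ)/def2-SVP amounts to -30.5 kcal/mol, the 2-thienyl member's to -29.2 kcal/mol; the difference comes to 1.3 kcal/mol, and the lower value belongs to the 4-fluorophenyl member.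

At ωB97M-V/def2-TZVP the reaction energy of the 4-fluorophenyl member is -32.2 kcal/mol and that of the 2-thienyl member -31.0 kcal/mol: a difference of 1.2 kcal/mol, and the 4-fluorophenyl member lies lower.

Subtracting the 4-fluorophenyl member's reaction energy from the 2-thienyl member's gives the energy of a formal exchange: the 2-thienyl member's reaction forwards, the 4-fluorophenyl member's backwards.

The 4-fluorophenyl member's reaction energy shifts by -1.7 kcal/mol between B3LYP-D3(BJ)/def2-SVP and ωB97M-V/def2-TZVP; the 2-thienyl member's shifts by -1.8 kcal/mol; with its sign, the difference is +1.3 kcal/mol before and +1.2 kcal/mol after the change, 0.1 kcal/mol apart.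

Within the class (461 counted pairs from 357 reactions), 0.4 kcal/mol is the median size of a difference's change, 0.8 kcal/mol that of a reaction energy's shift; in eight pairs out of ten the change is 0.9 kcal/mol or less; for the 393 pairs that can be ranked at B3LYP-D3(BJ)/def2-SVP, the ranking at ωB97M-V/def2-TZVP is the same in 382, reversed in none and too close to call in 11; this pair was itself counted.

In the case of one more pair from this class, the difference at B3LYP-D3(BJ)/def2-SVP serves as the estimate at ωB97M-V/def2-TZVP, to within 0.9 kcal/mol eight times out of ten; in 382 of the 393 ranked pairs the lower member stays the same; for a single reaction energy the median shift is 0.8 kcal/mol, two times the difference's 0.4 kcal/mol or more; what is measured is the change of level, not the error of either level.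

Held against that rule, this pair's difference changes by 0.1 kcal/mol, within the rule's 0.9 kcal/mol; and the 4-fluorophenyl member keeps the lower reaction energy from B3LYP-D3(BJ)/def2-SVP to ωB97M-V/def2-TZVP.

How often such an estimate holds was counted on some computed cases of the class; for further cases it may hold less often.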